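`CCC(=O)[C@@H:9]1C[CH:2]=[CH:7][CH:8]=[CH:1]1`

Student: What does this ketone do in the step drawn for it, and how high is the barrier?

Tutor: A propanoyl group stands on C9, the ring carbon that also bears H9, and the ring's two double bonds begin at the next carbon along, in this step: `CCC(=O)[C@@H:9]1C[CH:2]=[CH:7][CH:8]=[CH:1]1>>CCC(=O)[C:9]1=[CH:1][CH:8]=[CH:7][CH2:2]C1`. The step drawn here, read from left to right, is a [1,5]-sigmatropic hydrogen shift. The reactant, `CCC(=O)[C@H:9]1[CH:1]=[CH:8][CH:7]=[CH:2]C1`, is a ketone whose carbonyl carbon links an ethyl group to a six-membered carbon ring. Around C9 stand four different partners: H9, the propanoyl group, C1 and an unlabelled methylene carbon, which makes C9 a stereocentre as drawn. That methylene carbon is bonded in turn to C2. A double bond joins C2 to C7, a single bond joins C7 to C8, and a second double bond joins C8 to C1, which closes the ring at C9. C1, C8, C7 and C2 each carry one hydrogen and no other group. Now read the changes along the chain of atoms C9, C1, C8, C7, C2. H9-C9 breaks and H9-C2 forms, at the two ends of that chain. C9-C1 rises to a double bond, and C8-C7 rises to a double bond. C1-C8 drops to a single bond, and C7-C2 drops to a single bond. The unlabelled methylene carbon, the carbonyl group and the ethyl group have no bond on this list. In the product, `CCC(=O)[C:9]1=[CH:1][CH:8]=[CH:7][CH2:2]C1`, C9 has no hydrogen and is a stereocentre no more: it holds the propanoyl group on a ring double bond, and C2 is a new methylene carbon bearing the former H9 beside its original hydrogen. On geometries from B3LYP-D3(BJ)/def2-SVP throughout: electronic energies in the gas phase, with barriers from the reactant at its lowest located minimum. This step's barrier is 38.8 kcal/mol at B3LYP-D3(BJ)/def2-SVP and 40.8 kcal/mol at ωB97M-V/def2-TZVP: it moves by +2.0 kcal/mol. Over 502 steps of the class, computed alike, that change has a median of +3.3 kcal/mol; its middle eight tenths run from +0.8 kcal/mol to +4.5 kcal/mol: this step lies inside that span. The barrier at B3LYP-D3(BJ)/def2-SVP with the class's median added came within 2.5 kcal/mol of the barrier at ωB97M-V/def2-TZVP in eight of ten or more of these steps: allow for as much on a next step of the class. For this step too the sum came within the allowance: 42.1 kcal/mol, 1.3 kcal/mol from its barrier at ωB97M-V/def2-TZVP.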